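Which bonds have to be made and which broken to turn the two molecules of `FC(F)(F)[C:8]#[N+:1][N-:3]c1ccccc1.c1coc([C:4]#[N:2])n1>>FC(F)(F)[c:8]1[n:1][n:3](-c2ccccc2)[c:4](-c2ncco2)[n:2]1` into the ring on the right, and what stands at the reacting atoms?

C8-N2 and N3-C4 have to be made. No bond has to be broken outright; C8-N1 and N2-C4, both triple bonds on the left, stand as double bonds in the product. The step drawn here, read from left to right, is a 1,3-dipolar cycloaddition of a nitrile imine to a cyano group.

The nitrile imine `FC(F)(F)[C:8]#[N+:1][N-:3]c1ccccc1` is an open chain of three atoms, C8, N1 and N3. C8 carries a trifluoromethyl group and is triple-bonded to N1, which bears the formal positive charge. N3 bears the formal negative charge and a phenyl group. The other molecule, `c1coc([C:4]#[N:2])n1`, is an oxazole, a five-membered ring of three carbons, one nitrogen and one oxygen. Its cyano group, C4 triple-bonded to N2, stands on the ring carbon between the oxygen and the nitrogen.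

On the right stands one molecule, `FC(F)(F)[c:8]1[n:1][n:3](-c2ccccc2)[c:4](-c2ncco2)[n:2]1`, a triazole whose five-membered ring runs C8, N1, N3, C4, N2 and back to C8. In this ring, C4 with its oxazole substituent is the neighbour of N3 with its phenyl group, while N1 and N2 carry no substituent. The formal charges of N1 and N3 are absent from the drawn product.

Each reaction energy is taken between the separate, relaxed molecules of the two sides; the energies are electronic, in the gas phase; the two levels differ in how the energy is computed, not in the structures: the geometries are those of B3LYP-D3(BJ)/def2-SVP. For this step the calculation gives a reaction energy of -85.1 kcal/mol at M06-2X/def2-TZVP and of -88.4 kcal/mol at ωB97M-V/def2-TZVP, a shift of -3.3 kcal/mol. Over 76 counted steps of this class, the median shift is -2.8 kcal/mol, with eight of ten between -3.8 kcal/mol and -1.9 kcal/mol; this step is among those counted and lies inside that span. Given a further step of the class, take 2.8 kcal/mol off its reaction energy at M06-2X/def2-TZVP to estimate the one at ωB97M-V/def2-TZVP; 1.0 kcal/mol is the margin (how far that span reaches from its median); what the margin covers is the shift's spread among the counted steps, not the error of either level. This step by the rule: -85.1 kcal/mol less 2.8 kcal/mol comes to -87.9 kcal/mol; the value computed at ωB97M-V/def2-TZVP is -88.4 kcal/mol, 0.5 kcal/mol away, inside the margin; taken over unchanged, the value at M06-2X/def2-TZVP would lie 3.3 kcal/mol from the one at ωB97M-V/def2-TZVP.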